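How high is the barrier of the step `CCC[C:9]([C:8](C)=[CH2:1])=[N+:7]=[N-:5]>>CCC[C:9]1=[C:8](C)[CH2:1][N:5]=[N:7]1`, and how far does that number differ from one level of theory to the next?

One bond has to be made: C1-N5, which joins the methylene end C1 to the terminal nitrogen N5. No atom leaves, and no link between two atoms disappears. The rest is a change of bond type along the chain. C1-C8 and N7-C9 each drop to a single bond, and C8-C9 rises to a double bond. In the reactant, the atoms C1, C8, C9, N7 and N5 form an open chain with C1 and N5 at its ends, so joining those ends closes a five-membered ring. C9 carries the propyl group and C8 the methyl group, both in the reactant and in the product. C1 keeps its two hydrogens. The reactant has a formal plus charge on N7 and a formal minus charge on N5, whereas the ring carries formal charges on none of its atoms.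

The step drawn here, read from left to right, is a 1,5-electrocyclisation of a vinyldiazo compound to a 3H-pyrazole.

The saddle point and the minima on both sides were optimised at B3LYP-D3(BJ)/def2-SVP in gas phase, and every other level is a single point on those geometries. What does going from the geometry's own level to each of the others do to the barrier? What are the barriers themselves? And what reaction energy belongs to each level?

Energies are given in electronic energy at B3LYP-D3(BJ)/def2-SVP in the gas phase and a barrier is counted from the reactant at its lowest located minimum, unless something else is named.

The shifts come first, beginning with the level that changes the basis set alone: set against B3LYP-D3(BJ)/def2-SVP, B3LYP-D3(BJ)/6-31G(d)//B3LYP-D3(BJ)/def2-SVP lowers the barrier, counted from the reactant at its lowest located minimum, by 1.5 kcal/mol; both barriers are in electronic energy in the gas phase. Two levels then keep the basis set of the geometry's own level and change the functional. For the first of these, set against B3LYP-D3(BJ)/def2-SVP, PBE0-D3(BJ)/def2-SVP//B3LYP-D3(BJ)/def2-SVP moves the barrier, counted from the reactant at its lowest located minimum, by 0.0 kcal/mol: the two values count as about the same; both barriers are in electronic energy in the gas phase. For the second, set against B3LYP-D3(BJ)/def2-SVP, ωB97X-D/def2-SVP//B3LYP-D3(BJ)/def2-SVP raises the barrier, counted from the reactant at its lowest located minimum, by 1.4 kcal/mol; both barriers are in electronic energy in the gas phase. The remaining level changes both functional and basis set, and here set against B3LYP-D3(BJ)/def2-SVP, M06-2X/def2-TZVP//B3LYP-D3(BJ)/def2-SVP raises the barrier, counted from the reactant at its lowest located minimum, by 4.1 kcal/mol; both barriers are in electronic energy in the gas phase.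

Now the barriers, in the same order. The geometry's own level gives a barrier of 25.3 kcal/mol in electronic energy above the reactant at its lowest located minimum at B3LYP-D3(BJ)/def2-SVP in the gas phase. The change of basis set gives a barrier of 23.8 kcal/mol in electronic energy above the reactant at its lowest located minimum at B3LYP-D3(BJ)/6-31G(d)//B3LYP-D3(BJ)/def2-SVP in the gas phase. Next stands a barrier of 25.3 kcal/mol in electronic energy above the reactant at its lowest located minimum at PBE0-D3(BJ)/def2-SVP//B3LYP-D3(BJ)/def2-SVP in the gas phase. After it comes a barrier of 26.7 kcal/mol in electronic energy above the reactant at its lowest located minimum at ωB97X-D/def2-SVP//B3LYP-D3(BJ)/def2-SVP in the gas phase. The change of both functional and basis set gives a barrier of 29.4 kcal/mol in electronic energy above the reactant at its lowest located minimum at M06-2X/def2-TZVP//B3LYP-D3(BJ)/def2-SVP in the gas phase.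

What remains is the other end of the path, the closed ring measured against the open chain, again level by level. The geometry's own level gives a -9.6 kcal/mol reaction energy in electronic energy between the reactant and the product, each at its lowest located minimum at B3LYP-D3(BJ)/def2-SVP in the gas phase. The change of basis set gives a -12.8 kcal/mol reaction energy in electronic energy between the reactant and the product, each at its lowest located minimum at B3LYP-D3(BJ)/6-31G(d)//B3LYP-D3(BJ)/def2-SVP in the gas phase. Next stands a -14.5 kcal/mol reaction energy in electronic energy between the reactant and the product, each at its lowest located minimum at PBE0-D3(BJ)/def2-SVP//B3LYP-D3(BJ)/def2-SVP in the gas phase. After it comes a -15.4 kcal/mol reaction energy in electronic energy between the reactant and the product, each at its lowest located minimum at ωB97X-D/def2-SVP//B3LYP-D3(BJ)/def2-SVP in the gas phase. The change of both functional and basis set gives a -12.5 kcal/mol reaction energy in electronic energy between the reactant and the product, each at its lowest located minimum at M06-2X/def2-TZVP//B3LYP-D3(BJ)/def2-SVP in the gas phase.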